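Which bonds change in the step `[N-:9]=[N+:5]=[O:8].c1coc(C[C:2]#[CH:7])n1>>c1coc(C[c:2]2[o:8][n:5][n:9][cH:7]2)n1`, and where does its barrier stand between two kinds of calculation and among the steps of its class?

The step drawn here, read from left to right, is a 1,3-dipolar cycloaddition of nitrous oxide to an alkyne.

Two bonds have to be made, O8-C2 and N9-C7, and no drawn bond is broken outright; the multiple bonds O8-N5, N5-N9 and C2-C7 each become bonds of a ring. Nitrous oxide is a chain of three atoms with N5 in the middle. N5 carries the formal positive charge, the end atom N9 carries the formal negative charge, and O8 is the other end atom. The alkyne is terminal: C7 bears its hydrogen, and C2 bears a methylene group that links it to the ring carbon lying between the oxygen and the nitrogen of an oxazole. What is new in the product is a five-membered ring of O8, N5, N9, C7 and C2. C2 now bears O8 and the methylene group, C7 bears N9 and its hydrogen, and the formal charges on N5 and N9 are gone.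

Barriers from the separated molecules, in electronic energy, in the gas phase, on geometries optimised at B3LYP-D3(BJ)/def2-SVP. This step's barrier reads 30.9 kcal/mol at M06-2X/def2-TZVP and 27.9 kcal/mol at ωB97M-V/def2-TZVP, a move by -3.0 kcal/mol. The median move among 119 steps of its class computed alike is -3.2 kcal/mol; eight of ten moves range from -3.5 kcal/mol to -3.0 kcal/mol: this step lies at the upper edge of that span. What carries over to a next step computed alike is the barrier at M06-2X/def2-TZVP plus the class's median, with an allowance of 0.3 kcal/mol, as an estimate of the barrier at ωB97M-V/def2-TZVP: among the steps counted the allowance covered eight of ten or more. Before anything is added, this step's two barriers stand 3.0 kcal/mol apart; the class's median added gives a sum of 27.7 kcal/mol, 0.2 kcal/mol away: within the allowance. This step is itself among the 119 steps counted.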